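Study note, one step, forecast against calculation. The forecaster saw the structures, the bonds that change and what was asked. It saw no energy, no distance and no bond order from the calculation.

The step as drawn: `N1(C(=O)[C@@](C(C)=C1)(C(=O)OC)c1ccccc1)C(c1n[c:5]([Cl:3])ccc1)(C)C.C[S-:6]>>[C@]1(C(=O)N(C=C1C)C(C)(c1ccc[c:5](n1)[S:6]C)C)(C(=O)OC)c1ccccc1.[Cl-:3]`. The step is an attack by an anionic nucleophile on an aromatic carbon that carries a halogen. In the substrate C5 carries Cl3 and is bonded to the ring nitrogen. The other ring carbon bonded to that nitrogen bears a carbon with two methyl groups, and this carbon is bonded to the lactam nitrogen. The ester group and the phenyl group share one ring carbon of the lactam, and neither holds a reacting atom. In the methanethiolate S6 carries the negative charge. Two bonds change: C5-S6 forms and C5-Cl3 breaks.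

The forecaster reasoned that the ring nitrogen could take up the negative charge building in the ring. It judged this position activated, though much less than a nitro group would make it. In the gas phase the thiolate should sit in a well near the carbonyl groups of this large molecule. Part of that stabilisation would be lost on moving to the ring carbon, and the forecaster reasoned that this loss would raise the barrier. The forecaster thought the thiolate a soft, fairly weak nucleophile toward carbon because its charge would be well stabilised, but was mistaken to call it weak, as thiolates are good nucleophiles. In the forecaster's view, both points should bear on the height of the barrier. The forecaster reasoned that chloride departure would be coupled to the attack, so C5-Cl3 should be stretched at the saddle point. It pictured the forming C5-S6 bond as stretched beyond the final sulfide bond.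

OrbMol v2 (a neural network potential) gave energies and geometries. Values are gas-phase electronic energy, measured from the two partners' complex.

How large is the barrier? For this step the calculation yields a 12.7 kcal/mol barrier. The blind forecast of 18.0 kcal/mol for the barrier lies 5.3 kcal/mol over the calculated value. The overall step comes with a reaction energy of -23.7 kcal/mol between the two end minima, with the products still together as one complex. The barrier starts from a single arrangement and conformer of the partners, and a lower one may exist.

Now the saddle point itself. GFN2-xTB provided the Wiberg bond orders and the charges. On the charge side, the methanethiolate has given up electron density at the transition state, and the substrate has taken up electron density at the saddle point. The two changing bonds appear there with a C5-S6 bond order of 0.47 at the saddle point and a C5-Cl3 bond order of 0.86.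

Then the distances. The breaking bond comes in with a C5-Cl3 length of 1.75 Å at the reactant end of the path, against a C5-Cl3 distance of 1.82 Å at the saddle. The guess of 2.08 Å for C5-Cl3 is 0.26 Å longer than the calculated value. The new bond shows C5-S6 measuring 1.76 Å at the path's end, against a C5-S6 distance of 2.26 Å at the saddle. The guess of 2.15 Å for C5-S6 is 0.11 Å shorter than the calculated value. The potential approximates ωB97M-V/def2-TZVPD. A shift fitted to DFT on steps of this kind lowered the energy of the saddle point by three tenths of a kcal/mol.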